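Which bonds have to be made and broken in `CC[C@@H:1]1[CH2:8][c:9]2[cH:2][cH:7][cH:10][cH:11][c:5]21>>CC/[CH:1]=[c:5]1/[c:9](=[CH2:8])[cH:2][cH:7][cH:10][cH:11]1`?

The step drawn here, read from left to right, is an electrocyclic ring opening of a cyclobutene. The one bond to break is C1-C8, a single bond of the four-membered ring. Every other change lies between atoms that are already bonded, and the bonds to be made are double bonds between such atoms: C1-C5 rises to a double bond, and C9-C8 rises to a double bond. Inside the six-membered ring the bonds rearrange as well. C9-C5, C11-C5, C9-C2 and C7-C10 each drop to a single bond, while C2-C7 and C10-C11 each rise to a double bond.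

Now look at the atoms these bonds join. The reactant is a benzene ring fused to a four-membered ring, and the two rings share C9 and C5. The four-membered ring runs from C1 to C8, on to C9, on to C5 and back to C1. C1 is a stereocentre: it bears an ethyl group and one hydrogen, and it is bonded to the benzene carbon C5. C8 is a methylene carbon bonded to the benzene carbon C9. The four ring carbons C2, C7, C10 and C11 each bear one hydrogen.

The product has lost the four-membered ring and the stereocentre. Its six-membered ring now carries two exocyclic double bonds on the neighbouring atoms C5 and C9: C1 is an alkene carbon bearing the ethyl group and one hydrogen, and C8 is a methylene end with two hydrogens.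

Barriers from the reactant at its lowest located minimum, in electronic energy, in the gas phase, on geometries optimised at B3LYP-D3(BJ)/def2-SVP. At B3LYP/def2-SVP this step's barrier is 40.6 kcal/mol, at B3LYP-D3(BJ)/def2-SVP 40.2 kcal/mol: a move by -0.4 kcal/mol. In its class, 208 steps computed alike, the same change comes to -0.7 kcal/mol in the median and to between -1.0 kcal/mol and +0.1 kcal/mol in eight of ten: this step lies inside that span. Add the class's median to a barrier at B3LYP/def2-SVP: in eight of ten or more of these steps the sum lay within 0.8 kcal/mol of the barrier at B3LYP-D3(BJ)/def2-SVP; on a next step of the class allow for as much. Tried on this step: 39.9 kcal/mol expected, 40.2 kcal/mol found at B3LYP-D3(BJ)/def2-SVP: off by 0.3 kcal/mol, inside the allowance.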